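In `C[S:5](C)=O.Fc1cc(F)cc([C:9](=[O:6])[O:3][OH:2])c1>>C[S:5](C)(=O)=[O:2].Fc1cc(F)cc([C:9]([OH:6])=[O:3])c1`, S5 of dimethyl sulfoxide carries two methyl groups and one oxygen, and the peracid presents the chain H2, O2, O3, C9, with the carbonyl oxygen O6 and a benzene ring also on C9. That ring bears fluorine at both positions meta to C9. The step drawn here, read from left to right, is an oxidation of a sulfoxide to a sulfone by a peracid. The barrier is computed for the neutral sulfoxide and the neutral peracid in the gas phase, so it gives no rate, and this step alone does not show how a sulfoxide compares with its sulfide. Within the peroxy unit, O2 is the oxygen bonded to hydrogen and O3 is the oxygen bonded to the carbonyl carbon. Two bonds form and two break. S5-O2 forms, joining the outer peroxy oxygen to sulfur. O2-O3 breaks, cutting that oxygen from the acid fragment. O2-H2 breaks as well, and sulfur remains the sole neighbour of O2. The hydrogen passes to the carbonyl oxygen of the same peracid molecule, where H2-O6 forms. At the carbon of the acid fragment, the two oxygens exchange their roles: O3-C9 rises to a double bond and C9-O6 drops to a single bond. What is new in the products is a second oxygen on S5, which makes the sulfone, and a carboxylic acid group on the difluorinated ring, with O6 as its hydroxyl oxygen and O3 as its carbonyl oxygen. The geometries come from B3LYP-D3(BJ)/def2-SVP; the barriers, electronic energies in the gas phase, count from the separated molecules. 4.3 kcal/mol at B3LYP-D3(BJ)/def2-SVP, 15.3 kcal/mol at ωB97M-V/def2-TZVP: this step's barrier moves by +11.0 kcal/mol between the two. The class's own record, 44 steps computed alike: a median move of +11.9 kcal/mol, eight of ten from +11.0 kcal/mol to +13.0 kcal/mol: this step lies at the lower edge of that span. A next step of this class computed alike: its barrier at B3LYP-D3(BJ)/def2-SVP plus the class's median, give or take 1.1 kcal/mol, is what to expect at ωB97M-V/def2-TZVP: it held in eight of ten or more of these steps. If nothing is added, this step's barrier at B3LYP-D3(BJ)/def2-SVP is 11.0 kcal/mol off the one at ωB97M-V/def2-TZVP; adding the median gives 16.2 kcal/mol and leaves 0.9 kcal/mol: within the allowance. The 44 steps counted include this step.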